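In `CC(C)O[C:6](/[CH:3]=[N:9]/C)=[N+:8]=[N-:7]>>CC(C)O[c:6]1[cH:3][n:9](C)[n:7][n:8]1`, an isopropoxy group sits on C6 through its oxygen, a methyl group sits on N9, and C3 carries one hydrogen. As drawn, from left to right, this step is a ring closure of an alpha-diazoimine to a 1,2,3-triazole. The reactant `C/[N:9]=[CH:3]/[C:6](=[N+:8]=[N-:7])OC(C)C` is an open chain of five reacting atoms, in the sequence N7, N8, C6, C3, N9. Its diazo unit has C6 doubly bonded to N8 and N8 doubly bonded to the terminal N7, with a formal positive charge on N8 and a formal negative charge on N7. C6 is singly bonded to C3, and C3 is doubly bonded to N9, the imine nitrogen. The two ends of the chain are N7 and N9. One bond forms, N9-N7, and it closes the ring. N9-C3 and C6-N8 drop to single bonds, and C3-C6 gains double-bond character. The product `CC(C)O[c:6]1[cH:3][n:9](C)[n:7][n:8]1` is an uncharged ring of five atoms, and the methyl group on N9 stands on a ring nitrogen bonded to both C3 and N7.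

A barrier is counted from the reactant at its lowest located minimum; no structure was relaxed in a solvent model: each such model acts on the gas-phase geometries as they are; the level is B3LYP-D3(BJ)/def2-SVP throughout, and the kind of energy is electronic. The barrier of this step is 6.4 kcal/mol in a conductor-like polarizable continuum model of acetonitrile, 5.7 kcal/mol in the SMD (solvation model based on density) continuum model of acetonitrile: the change of model shifts the barrier by -0.7 kcal/mol. With 92 steps of this class counted, the barrier shifts by a median of -0.6 kcal/mol, in eight of ten steps by -0.7 kcal/mol to -0.4 kcal/mol; this step belongs to those counted and lies at the lower edge of that span. When a further step of the class is taken up, take 0.6 kcal/mol off the value in the conductor-like model of acetonitrile, and the result estimates that step's barrier in the SMD model of acetonitrile; that estimate has a margin of 0.2 kcal/mol, the farthest that the span runs from its median; the margin takes up the spread of the shift: how near a continuum model comes to a real solvent is another matter. With this step's own numbers the rule reads 6.4 kcal/mol less 0.6 kcal/mol, or 5.8 kcal/mol; the barrier computed in the SMD model of acetonitrile is 5.7 kcal/mol, so that 0.1 kcal/mol lies between the two, inside the margin; had nothing been taken off, 0.7 kcal/mol would lie between the two.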